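All the forecaster had in front of it was a drawing: the structures of the step, the bonds that change, the level and the medium, with no number from the calculation. A synthetic chemist reads a scheme the same way: find what leaves, then find what stays behind. The step as drawn is `COC(=O)[C@:5]12C[C@H](SC)[C@H:1]([CH:3]=[CH:2]1)[O:7][C:6]2=O>>COC(=O)[C:5]1=[CH:2][CH:3]=[CH:1][C@@H](SC)C1.O=[C:6]=[O:7]`. The step drawn here, read from left to right, is a retro-Diels-Alder loss of carbon dioxide from the bicyclic adduct of a 2-pyrone and an alkene.

Take the left side of the scheme. A six-membered carbon ring is bridged by a lactone unit. C5 carries the methyl ester group and is bonded to the lactone carbonyl carbon C6. C6 is bonded to O7, and O7 is bonded to C1. C2 and C3 are the alkene carbons, with C2 bonded to C5 and C3 bonded to C1. Next to C1 stands a ring carbon bearing the thioether group, and a methylene group joins that carbon to C5.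

Two bonds break: C5-C6 and C1-O7. C6 and O7 leave as carbon dioxide, and O7-C6 rises to a double bond. In the ring, C5-C2 rises to a double bond, C3-C1 rises to a double bond and C2-C3 drops to a single bond. The ester group stays on C5, now an end of the diene. Nothing in the drawing says how stretched the breaking bonds are at the top of the climb, or how high that climb is.

The forecaster reasoned that the loss of a very stable small molecule would make the step strongly favoured. It expected the ester group to spread out the negative character that should appear on C5 as C5-C6 stretched. It reasoned that this should ease the barrier. The forecaster judged that C1-O7 would be the more advanced of the two cleavages because that bond would be polarised toward oxygen. It expected C5-C6 to be still partly bonded at the transition state. The forecaster concluded that the stretched bonds and the favoured product would place the transition state centrally. It thought that a figure for the barrier and one for each stretched bond could be named from that reasoning alone.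

Now the calculation. The saddle point on this path has a single imaginary frequency of 504i cm-1, and the path runs in one stage.

Start with the carbon-carbon bond to the lactone carbonyl. The path opens with C5-C6 measuring 1.54 Å at the reactant end of the path and reaches C5-C6 measuring 1.81 Å at the transition state. The forecast of 2.25 Å for C5-C6 was 0.44 Å too long.

Then comes the carbon-oxygen bond. Here the computed path runs from C1-O7 measuring 1.46 Å at the reactant end of the path to C1-O7 measuring 2.14 Å at the transition state. The forecast of 2.10 Å for C1-O7 was 0.04 Å too short, which counts as a hit.

How much of each bond is left at that point is the next question. The charges are IAO charges and the bond orders are of Wiberg's kind, in the IAO basis, at B3LYP-D3(BJ)/def2-SVP. The optimised saddle point has C5-C6 with a bond order of 0.57 at the transition state and C1-O7 with a bond order of 0.28. Beside them stand C5-C2 with a bond order of 1.21, C3-C1 with a bond order of 1.36 and O7-C6 with a bond order of 1.50. The old alkene bond shows C2-C3 with a bond order of 1.51.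

Turning to progress, C5-C6 has covered 36% of the way to its product bond order, and C1-O7 has covered 69% of the way to its product bond order. On average the two breaking bonds stand at 53% of their change in bond order, with a synchronicity of 0.69 at the transition state. The blind forecast that the transition state would be central holds: the transition state is central.

Comparing the two breaking bonds, at the transition state, C5-C6 is less advanced than C1-O7. Along the path C1-O7 changes before C5-C6. C5-C6 makes up 64% of the stretching of the two breaking bonds in the imaginary mode, and C1-O7 makes up 36% of the stretching of the two breaking bonds in the imaginary mode.

Now the energies. For these, what follows is electronic energy at ωB97M-V/def2-TZVP on geometries from B3LYP-D3(BJ)/def2-SVP in the gas phase wherever nothing else is named, with each barrier counted from the minimum at the reactant end of the path. Over the whole step the calculation has a reaction energy of -11.7 kcal/mol in electronic energy between the minima at the two ends of the path at ωB97M-V/def2-TZVP//B3LYP-D3(BJ)/def2-SVP in the gas phase.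

That leaves the height of the climb, read across the methods. The barrier in electronic energy above the minimum at the reactant end of the path in the gas phase, always with the saddle point and the minima on both sides as optimised at B3LYP-D3(BJ)/def2-SVP, comes to 25.8 kcal/mol at B3LYP-D3(BJ)/def2-SVP, 25.3 kcal/mol at B3LYP-D3(BJ)/6-31G(d), 30.9 kcal/mol at PBE0-D3(BJ)/def2-SVP, 33.3 kcal/mol at ωB97X-D/def2-SVP and 33.1 kcal/mol at ωB97M-V/def2-TZVP. The blind forecast of 30.0 kcal/mol for the barrier in electronic energy above the minimum at the reactant end of the path at ωB97M-V/def2-TZVP//B3LYP-D3(BJ)/def2-SVP in the gas phase was 3.1 kcal/mol too low.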